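The same drawing serves for both sides of the step: `c1c2[c:1]([c:7](-[c:4]3[c:2]([C:5]#N)ccc[cH:9]3)[s:3]c2ccc1)[N:6]1CCCCC1`. Across the step the benzene ring with its cyano group, the fused bicycle of benzene and thiophene, and the piperidine ring all persist intact, and the moving part is C4-C7, the single link between the benzene ring at C4 and the thiophene ring at C7. The source of the energies and structures is OrbMol v2, a neural network potential. The task is to say how the groups on either side of this link get past each other. No bond forms or breaks: this is a turn about the bond linking two aromatic rings, through the plane. Next to the axis, C1 bears a nitrogen substituent, S3 is bare, C2 bears a cyano group and C9 bears a hydrogen. In the flat form C2 lines up with S3, and C9 with C1. A second flat form, C2 beside C1, was left out.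

The forecaster took the flat form in question to be the gentler of the two passages, because the two large groups lay on opposite sides of the bond. It reasoned that the slim, rod-like cyano group met sulfur in only a mildly tight contact, as the five-membered ring splays its outer angles, and that the pair might even attract each other a little. The main cost, it judged, fell on the other edge, where H9 pressed against N6 and the piperidine ring. It supposed that the piperidine could relieve this by twisting about C1-N6 and pyramidalising its nitrogen, taking its ring out of the thiophene plane and pointing H9 toward the lone pair side. It also looked for a slight stretch of C4-C7 and an outward opening of the angles, while regained conjugation in the flat form offset part of the strain. It therefore settled on a low barrier, like that of a singly hindered biaryl but raised somewhat by the bulky amine. For the start it pictured the rings well out of line, pushed apart by the amine and the cyano group acting against the opposite ring.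

The calculation now takes over from the forecast. The potential approximates ωB97M-V/def2-TZVPD. How far do the rings turn? The angle between the two ring planes reads 0° in the transition structure, against about 55° before the turn and about 55° after the turn. The torsion C2-C4-C7-C1 is 180° at the saddle. What happens at the link itself? C4-C7 is 1.47 Å before the turn, 1.49 Å at the transition state and 1.47 Å after the turn. The angle C9-C4-C7 stays at 120° throughout. What do the two edges meet at the saddle point? On the edge where C2 faces S3, the closest contact at the transition state is C5···S3 at 2.84 Å. Where C9 passes C1, the nearest approach is H9···N6 at 2.10 Å. C1-N6 turns as well on the way. What does the passage cost? Gas-phase electronic energy is meant, measured from the starting form. The passage demands a climb of 7.3 kcal/mol to the saddle point. The barrier rests on a single starting conformer. How did the forecast fare? On the barrier the forecaster offered 7.0 kcal/mol, which is 0.3 kcal/mol too low. On the twist at the start the forecaster offered 54°, which is about 1° too narrow. Finally, the balance of the step: end minus start is 0.0 kcal/mol, too little to call one the lower.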